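Notes for later, on this one step.

What the forecaster could see: the structures, the bonds that change, the level, the medium and what was asked. What it could not see: any number of the calculation.

The step as drawn: `COC[C:6](COC)=[S+:3][O-:1].C[C:2]#[C:8]Br>>COC[C:6]1(COC)[S:3][O:1][C:8](Br)=[C:2]1C`. The step drawn here, read from left to right, is a 1,3-dipolar cycloaddition of a sulfine (a thiocarbonyl oxide) to an alkyne. Partner A is `COC[C:6](COC)=[S+:3][O-:1]`, which bears O1, S3 and C6, and partner B is `C[C:2]#[C:8]Br`, which bears C2 and C8.

Reading the drawing first. C6 carries two methoxymethyl groups and is doubly bonded to S3. S3 has the formal positive charge and is bonded to O1, which has the formal negative one. In the other molecule, C2 carries a methyl group, C8 carries bromine, and the two are joined by a triple bond. The carbon end of partner A meets the methyl-bearing alkyne carbon, and the oxygen end meets the bromine-bearing one. C6-C2 forms and O1-C8 forms, so a five-membered ring closes through C6, S3, O1, C8 and C2. C6-S3 drops to a single bond. The product has a double bond between C8 and C2, S3 still sits between C6 and O1, and the formal charges are gone from the drawing.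

The forecaster reasoned that the methyl on C2 and the bromine on C8 would leave the alkyne neither strongly electron-poor nor electron-rich. It expected a weak frontier-orbital match with partner A, and it expected that weak match to push the barrier up. The forecaster judged that the two methoxymethyl groups would get in the way of the alkyne at C6, and that the oxygen end would lie open. It thought the bromine should polarize the triple bond and make C8 somewhat electrophilic. The forecaster argued that O1 would then be the end driving the interaction with C8. Both forming bonds should be stretched at the transition state, and C6-C2 should be the longer of the two. The forecaster pictured the transition state as central.

Now the calculation. The level is PBE0-D3(BJ)/def2-TZVP//B3LYP-D3(BJ)/def2-SVP in the gas phase and the energies are given in enthalpy, unless something else is named; a barrier is counted from the complex of the two partners. One reference point is a 12.4 kcal/mol barrier in electronic energy above the separated molecules at B3LYP-D3(BJ)/def2-SVP in the gas phase. The step itself costs a 24.1 kcal/mol barrier in enthalpy above the complex of the two partners at PBE0-D3(BJ)/def2-TZVP//B3LYP-D3(BJ)/def2-SVP in the gas phase. The blind forecast of 23.0 kcal/mol for the barrier in enthalpy above the complex of the two partners at PBE0-D3(BJ)/def2-TZVP//B3LYP-D3(BJ)/def2-SVP in the gas phase lies 1.1 kcal/mol under the calculated value and counts as a hit.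

What goes into the saddle point? The electronic distortion energy of partner A at B3LYP-D3(BJ)/def2-SVP in the gas phase, 12.6 kcal/mol, and that of partner B, 13.2 kcal/mol, are about the same. Against that distortion stands an electronic interaction energy of -13.5 kcal/mol between the two distorted partners at the transition state at B3LYP-D3(BJ)/def2-SVP in the gas phase. Across the whole path there is a reaction energy in enthalpy between the minima at the two ends of the path at PBE0-D3(BJ)/def2-TZVP//B3LYP-D3(BJ)/def2-SVP in the gas phase that comes to -47.9 kcal/mol.

Now the forming bonds, one at a time. The optimised saddle point has C6-C2 at 2.25 Å at the transition state. The forecast of 2.25 Å for C6-C2 is exactly the calculated value and counts as a hit. The other forming bond appears as O1-C8 at 2.21 Å. The forecast of 2.10 Å for O1-C8 is 0.11 Å shorter than the calculated value and counts as a hit. For scale, the product end has C6-C2 at 1.53 Å at the product end of the path and O1-C8 at 1.35 Å.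

Next, the electrons. Bond orders are Wiberg bond orders in the IAO basis and charges are IAO charges, at B3LYP-D3(BJ)/def2-SVP. Among the bonds already present, the saddle point has C6-S3 with a bond order of 1.30 at the transition state, C2-C8 with a bond order of 2.40 and S3-O1 with a bond order of 1.16. The oxygen end of partner A carries a charge of -0.79 e on O1 at the reactant end of the path and a charge of -0.71 e on O1 at the transition state. Its carbon end carries a charge of -0.24 e on C6 at the reactant end of the path and a charge of -0.14 e on C6 at the transition state. Counted per partner, the saddle point has a net charge of -0.01 e on partner A at the transition state and a net charge of 0.01 e on partner B at the transition state.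

Along the path the bonds change in one stage. How far have the forming bonds come? The bond order of C6-C2 at the transition state, 0.32, and that of O1-C8, 0.27, are about the same. C6-C2 has covered 32% of the way to its product bond order at the transition state, and O1-C8 has covered 24% of the way to its product bond order. On average the two forming bonds stand at 28% of their change in bond order, with a synchronicity of 0.86 at the transition state. The blind forecast that the transition state would be central does not hold: the saddle point is early.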